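`C/[CH:3]=[CH:8]\[N:1]=[CH:7]\C`

The single change is the group on C8: a hydrogen in `C/[CH:3]=[CH:8]\[N:1]=[CH:7]\C`, a methyl group in `C/[CH:3]=[C:8](C)\[N:1]=[CH:7]\C`. Everything else in the two chains is alike, down to the methyl groups at the two ends.

Where does C8 stand among the reacting atoms? The chain runs C3, C8, N1, C7, and the ring closes when the new bond C7-C3 forms between its ends, as in `C/[CH:3]=[CH:8]\[N:1]=[CH:7]\C>>C[CH:3]1[CH:8]=[N:1][CH:7]1C`. C8 is an inner atom of that chain. It takes no part in the new bond, but it is joined directly to C3 and to N1. In the drawn structures C8-C3 drops to a single bond, C8-N1 rises to a double bond, and C7-N1 drops to a single bond. The varied group thus sits on an atom whose two bonds within the chain both change their order. The product in each case is a ring of four atoms, `CC1C=NC1C` or `CC1=NC(C)C1C`.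

What does the methyl group do to the height of the barrier? One convention comes in here: what follows is electronic energy at ωB97M-V/def2-TZVP on geometries from B3LYP-D3(BJ)/def2-SVP in the gas phase wherever nothing else is named, with each barrier counted from the minimum at the reactant end of the path. According to the calculation, going from the hydrogen member to the methyl member lowers the barrier in electronic energy above the minimum at the reactant end of the path at ωB97M-V/def2-TZVP//B3LYP-D3(BJ)/def2-SVP in the gas phase by 1.3 kcal/mol, from 43.1 kcal/mol to 41.8 kcal/mol.

How does the saddle point look in each member? The reacting atoms form a ring of four atoms there in both. The bond to ask about is C7-C3, the only one that is made anew. For the wording on bonds, the bond orders are of Wiberg's kind, in the IAO basis, at B3LYP-D3(BJ)/def2-SVP. On this bond the computed structures say that the two members are about the same in the C7-C3 distance and the share of its change in bond order that C7-C3 has made, all at the transition state.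

Where along the path does the saddle point lie? In the calculation the transition state is central in both members.

Where does the step end in each case? At the product side, the reaction energy in electronic energy between the minima at the two ends of the path at ωB97M-V/def2-TZVP//B3LYP-D3(BJ)/def2-SVP in the gas phase for the methyl member, 1.8 kcal/mol, is lower than that for the hydrogen member, 5.5 kcal/mol.

What remains of the barriers when the energies are taken at the level of the geometries themselves? There the hydrogen member has a 44.2 kcal/mol barrier in electronic energy above the minimum at the reactant end of the path at B3LYP-D3(BJ)/def2-SVP in the gas phase for the hydrogen member. The methyl member has a 42.3 kcal/mol barrier in electronic energy above the minimum at the reactant end of the path at B3LYP-D3(BJ)/def2-SVP in the gas phase for the methyl member.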